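`COc1ccc(/[N:9]=[C:8](\C)[O:2][C:4](C)=O)cc1`

N9 carries a para-methoxyphenyl group and is doubly bonded to C8. C8 bears a methyl group and O2, and O2 bears the acetyl group through its carbonyl carbon C4. In the step, N9-C4 forms and O2-C4 breaks, so the acetyl group passes from O2 to N9. C8-O2 rises to a double bond and C8-N9 drops to a single bond. The whole change is `COc1ccc(/[N:9]=[C:8](\C)[O:2][C:4](C)=O)cc1>>COc1ccc([N:9]([C:8](C)=[O:2])[C:4](C)=O)cc1`.

How high should the climb be? The forecaster pictured C4 bonded partly to N9 and O2 at once, in a cyclic transition state through N9, C8, O2 and C4. It expected the angles at N9 and O2 to stray from their preferred values. It thought the aryl group would make N9 a somewhat better nucleophile. It concluded that the barrier should be the one typical of shifts through such a cyclic transition state.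

And the balance of the step? The forecaster argued that the carbon-oxygen double bond formed at C8 should be stronger than the carbon-nitrogen double bond lost. It expected the two acyl groups on N9 to compete for the nitrogen lone pair and temper that gain. It concluded that the step should run clearly downhill.

Now the calculation. The level is ωB97M-V/def2-TZVP//B3LYP-D3(BJ)/def2-SVP in the gas phase and the energies are given in electronic energy, unless something else is named; a barrier is counted from the reactant at its lowest located minimum. The saddle point stands at a barrier of 19.7 kcal/mol in electronic energy above the reactant at its lowest located minimum at ωB97M-V/def2-TZVP//B3LYP-D3(BJ)/def2-SVP in the gas phase. The blind forecast of 30.0 kcal/mol for the barrier in electronic energy above the reactant at its lowest located minimum at ωB97M-V/def2-TZVP//B3LYP-D3(BJ)/def2-SVP in the gas phase came out 10.3 kcal/mol too high.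

For the two ends of the step, the computed result is a reaction energy in electronic energy between the separate, relaxed molecules of the two sides at ωB97M-V/def2-TZVP//B3LYP-D3(BJ)/def2-SVP in the gas phase that comes to -13.3 kcal/mol. The blind forecast of -12.0 kcal/mol for the reaction energy in electronic energy between the separate, relaxed molecules of the two sides at ωB97M-V/def2-TZVP//B3LYP-D3(BJ)/def2-SVP in the gas phase came out 1.3 kcal/mol too high, which counts as a hit.

What happens to the barrier when the vibrations enter? Adding the vibrational ground state brings a barrier of 19.0 kcal/mol in electronic energy with zero-point energy above the reactant at its lowest located minimum at ωB97M-V/def2-TZVP//B3LYP-D3(BJ)/def2-SVP in the gas phase. The next kind of energy brings a barrier of 18.7 kcal/mol in enthalpy above the reactant at its lowest located minimum at ωB97M-V/def2-TZVP//B3LYP-D3(BJ)/def2-SVP in the gas phase. Then comes a barrier of 20.3 kcal/mol in free energy (harmonic, 1 atm) above the reactant at its lowest located minimum at ωB97M-V/def2-TZVP//B3LYP-D3(BJ)/def2-SVP in the gas phase. At the lower level, going from electronic energy to free energy (harmonic, 1 atm) at B3LYP-D3(BJ)/def2-SVP in the gas phase moves the barrier, counted from the reactant at its lowest located minimum, by 0.6 kcal/mol, which counts as about the same.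

How are the soft vibrations handled? The treatment of low modes after Grimme gives each vibration an entropy between that of a harmonic oscillator and that of a free rotor, the softer the vibration the closer to the rotor, while zero-point energy and enthalpy stay harmonic. This treatment brings a barrier of 19.6 kcal/mol in free energy (low modes after Grimme, 1 atm) above the reactant at its lowest located minimum at ωB97M-V/def2-TZVP//B3LYP-D3(BJ)/def2-SVP in the gas phase.

Does the standard state matter? The two free energies on that footing are a barrier of 20.3 kcal/mol in free energy (harmonic, 1 M) above the reactant at its lowest located minimum at ωB97M-V/def2-TZVP//B3LYP-D3(BJ)/def2-SVP in the gas phase and a barrier of 19.6 kcal/mol in free energy (low modes after Grimme, 1 M) above the reactant at its lowest located minimum at ωB97M-V/def2-TZVP//B3LYP-D3(BJ)/def2-SVP in the gas phase.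

One question remains: from where is the climb counted? Taken from the end of the path itself, the same saddle point stands at a barrier of 17.9 kcal/mol in electronic energy above the minimum at the reactant end of the path at ωB97M-V/def2-TZVP//B3LYP-D3(BJ)/def2-SVP in the gas phase.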